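`[H]/[N:4]=[C:1](\[O:7][CH:5]=O)[CH3:3]>>[NH:4]1[C:1](=[O:7])[CH2:3]1.O=[CH2:5]`

How does the charge on the bridging oxygen O7 run along the path while the formyl group leaves it?

The starting molecule `[H]/[N:4]=[C:1](\[O:7][CH:5]=O)[CH3:3]` is an imidate carbon C1 that carries an imine nitrogen, a methyl group and an oxygen bearing a formyl group. The products are the three-membered lactam `[NH:4]1[C:1](=[O:7])[CH2:3]1` and formaldehyde `O=[CH2:5]`. As drawn, two bonds break, C3-H3 and O7-C5, and two new bonds appear, C5-H3 and C3-N4. The reacting atoms form a ring of six atoms at the transition state. For the lactam and formaldehyde, at the product end of the path the product molecules lie side by side in one complex.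

Reactant end of the path, transition state, product end: in that order, the named atoms' IAO charges, at B3LYP-D3(BJ)/def2-SVP, in e: H3 0.17, 0.08, 0.10; C3 -0.42, -0.20, -0.21; N4 -0.43, -0.48, -0.38; C1 0.35, 0.40, 0.45; O7 -0.34, -0.52, -0.41; C5 0.40, 0.24, 0.16.

O7 is the oxygen that links the imidate carbon C1 to the formyl carbon C5 in the starting molecule and that stands as the carbonyl oxygen of the lactam in the product. The calculation finds that O7 is more negative at the transition state than at either end of the path: by 0.18 e than at the reactant end, by 0.11 e than at the product end. C5, its neighbour in the drawing, is the formyl carbon that ends as the carbon of formaldehyde. On that side of the molecule, among the named atoms O7 and C5 have become more negative on the way to the transition state, by 0.18 e and 0.16 e, more than any other. C3 is the methyl carbon on C1, the one that gives up H3 and becomes the methylene group of the small ring next to N4. In the computed charges, among the named atoms C3 has become more positive by 0.22 e on the way to the transition state, more than any other.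

In the order reactant end of the path, transition state, product end, the bonds that change have these Wiberg orders (IAO basis, at B3LYP-D3(BJ)/def2-SVP): C5-H3 0.00, 0.65, 0.91; C3-N4 0.02, 0.37, 0.92; C3-H3 0.93, 0.28, 0.00; O7-C5 1.07, 0.15, 0.03; C1-N4 1.95, 1.45, 1.17; C1-O7 0.92, 1.51, 1.79.

The hydrogen H3 passes from the methyl carbon to the formyl carbon, and in the same step the ring carbon C3 is joined to the imine nitrogen N4. The synchronicity at the transition state is 0.86: it is counted only over the bonds that form or break (C5-H3, C3-N4, C3-H3 and O7-C5), not over those that only change their order, and 1 would mean that all of them have gone through the same share of their change in bond order.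

Splitting the formyl group off O7 and closing the lactam ring in this single step costs a barrier of 97.6 kcal/mol in electronic energy above the minimum at the reactant end of the path at ωB97M-V/def2-TZVP//B3LYP-D3(BJ)/def2-SVP in the gas phase.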